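Look at the board with me: `O=[C:6]1[CH2:9][C@@:8](c2ccncc2)(C(F)(F)F)[O:4]1>>O=[C:6]=[O:4].FC(F)(F)[C:8](c1ccncc1)=[CH2:9]`.

The forecaster's first thought on seeing these structures was that a very stable linear dioxide should be the whole driving force of the step, which is mistaken, since the release of ring strain also drives it. The step drawn here, read from left to right, is a loss of carbon dioxide from a beta-lactone ([2+2] cycloreversion to an alkene).

What can you read off the drawing yourself? Nothing is added here: one molecule goes in and two come out. The ring holds four atoms, namely C6, C9, C8 and O4. C6 is the carbonyl carbon and C9 is a methylene, while C8 carries a pyridyl ring and a trifluoromethyl group. C9-C6 and C8-O4 are the two bonds that break. C9-C8 rises to a double bond, and O4-C6 rises to a double bond.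

Now, what would somebody with only this drawing say about the cost? The forecaster reasoned that two strong bonds would have to be stretched substantially before the stabilisation of the products could be felt. That stretching should set the height of the barrier. The forecaster argued that the pyridyl ring should keep the barrier beneath that of a bare four-membered lactone.

Which of the two bonds should stretch further? The forecaster reasoned that the groups on C8 should decide this. Cleavage of C8-O4 should build positive charge at C8, and the pyridyl ring should spread some of that charge through its pi system. The ring nitrogen would make it a poorer donor than a plain phenyl. The trifluoromethyl group should pull electrons strongly and oppose any cationic build-up there. The forecaster judged that these two effects would roughly cancel. The forecaster concluded that C8-O4 should end up longer than C9-C6 at the saddle point, and that the margin between them should stay small.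

And the look of the saddle point as a whole? The forecaster pictured it near the middle of the path, with both fragments recognisable and neither bond gone.

Put the drawing aside now and open the calculation. Take the carbon-carbon bond to the carbonyl carbon. The optimised structures take you from a C9-C6 distance of 1.53 Å at the reactant end of the path to a C9-C6 distance of 1.80 Å at the transition state. The forecast of 1.95 Å for C9-C6 came out 0.15 Å too long, which counts as a hit.

Next comes the carbon-oxygen bond of the ring. Here you go from a C8-O4 distance of 1.46 Å at the reactant end of the path to a C8-O4 distance of 2.13 Å at the transition state. The forecast of 2.15 Å for C8-O4 came out 0.02 Å too long, which counts as a hit. Even so, the margin between the two bond lengths came out wider than the forecaster expected.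

How far has each bond come? Charges are IAO charges and bond orders are Wiberg bond orders in the IAO basis. The ring bonds you have just measured show C9-C6 with a bond order of 0.54 at the transition state and C8-O4 with a bond order of 0.20. The other pair shows C9-C8 with a bond order of 1.26 and O4-C6 with a bond order of 1.47. C9-C6 stands at 43% of its change in bond order, and C8-O4 stands at 78% of its change in bond order. How do those two compare? C8-O4 is further along than C9-C6 at the transition state. The two breaking bonds have made 60% of their change in bond order on average at the transition state, and the path has a single stage. The blind forecast that the transition state would be central does not hold: the saddle point is late.

That leaves the energy, so what does the step cost and what does it return? Barriers are counted from the reactant at its lowest located minimum; unless something else is named they are given in electronic energy, in the gas phase, at B3LYP-D3(BJ)/def2-SVP. For the step as drawn, the calculation gives a reaction energy in electronic energy between the separate, relaxed molecules of the two sides at B3LYP-D3(BJ)/def2-SVP in the gas phase that comes to -10.7 kcal/mol.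

What does the surrounding medium do? Going from the gas phase to the SMD (solvation model based on density) continuum model of acetonitrile at B3LYP-D3(BJ)/def2-SVP, in electronic energy, moves the barrier, counted from the reactant at its lowest located minimum, by 0.5 kcal/mol, which counts as about the same. Going from the gas phase to the SMD (solvation model based on density) continuum model of toluene at B3LYP-D3(BJ)/def2-SVP, in electronic energy, moves the barrier, counted from the reactant at its lowest located minimum, by 0.2 kcal/mol, which counts as about the same.

And what if you recompute the energies on the same structures? One recomputation gives a barrier in electronic energy above the reactant at its lowest located minimum at M06-2X/6-311+G(d,p)//B3LYP-D3(BJ)/def2-SVP in the gas phase that comes to 47.1 kcal/mol. A second gives a barrier in electronic energy above the reactant at its lowest located minimum at ωB97M-V/def2-TZVP//B3LYP-D3(BJ)/def2-SVP in the gas phase that comes to 46.5 kcal/mol. A third gives a barrier in electronic energy above the reactant at its lowest located minimum at ωB97X-D/def2-TZVP//B3LYP-D3(BJ)/def2-SVP in the gas phase that comes to 45.8 kcal/mol.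

Finally, you arrive at a barrier in electronic energy above the reactant at its lowest located minimum at B3LYP-D3(BJ)/def2-SVP in the gas phase that comes to 40.1 kcal/mol. The blind forecast of 36.0 kcal/mol for the barrier in electronic energy above the reactant at its lowest located minimum at B3LYP-D3(BJ)/def2-SVP in the gas phase came out 4.1 kcal/mol too low.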